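The forecaster thought of high reactivity on seeing `[CH:5]#[N+:6][CH2-:3].c1ccc(C[CH:8]=[CH2:2])cc1>>c1ccc(C[C@H:8]2[CH:5]=[N:6][CH2:3][CH2:2]2)cc1`. As drawn, from left to right, this step is a 1,3-dipolar cycloaddition of a nitrile ylide to an alkene. Partner A is `[CH:5]#[N+:6][CH2-:3]`, which bears C3, C5 and N6, and partner B is `[CH2:2]=[CH:8]Cc1ccccc1`, which bears C2 and C8. Before any number, a sceptic asks what the drawing alone can settle. The product is a five-membered ring with a benzyl group on one of its carbons. Two bonds form, C5-C8 and C3-C2, and the benzyl group stands on C8. The drawing settles nothing further: it leaves open how the two bonds share the work, how long they are at the saddle point, and how high that point stands. Those things have to be known.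

The forecaster reasoned that partner A would bring a very high-lying filled orbital to the empty orbital of partner B. It reasoned that the largest coefficients of those orbitals would sit on C3 and on C2, but it was probably mistaken about C3, since the highest filled orbital of this nitrile ylide is usually taken to be largest on C5. The forecaster concluded that C3-C2 would form ahead of C5-C8. A transition state with two unequal bonds should follow, with C3-C2 fairly short and C5-C8 trailing at a longer distance. The forecaster argued that a very reactive partner and a strongly exothermic step would bring the transition state early on the path, with bond lengths still distant from their product values. The forecaster reasoned that the same reactivity would decide the barrier above the complex of the two partners.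

First the distances, the plainest thing to check. How far apart do the two carbon pairs stand at the saddle point? The optimised structure has C5-C8 measuring 2.42 Å at the transition state. The forecast of 2.65 Å for C5-C8 proved 0.23 Å too long. The other new bond has C3-C2 measuring 2.45 Å. The forecast of 2.25 Å for C3-C2 proved 0.20 Å too short. A length needs a yardstick, so what do these bonds measure once the ring is closed? The closed ring has C5-C8 measuring 1.52 Å at the product end of the path and C3-C2 measuring 1.55 Å.

Distance alone leaves open how much bonding is present, and the next thing to ask for is a bond order. For what comes now, by bond order is meant the Wiberg bond order in the IAO basis, by charge the IAO charge, at B3LYP-D3(BJ)/def2-SVP. The two new bonds carry C5-C8 with a bond order of 0.25 at the transition state and C3-C2 with a bond order of 0.26. The bonds already drawn in the partners stand beside them, with C8-C2 with a bond order of 1.68 and N6-C3 with a bond order of 1.44. How far along does that put the path? On average the two forming bonds stand at 25% of their change in bond order. The blind forecast that the transition state would be early holds: the transition state is early. Does either new bond run in front of the other? C3-C2 and C5-C8 are about equally far along at the transition state. And the path as a whole: is there any stopping place on it? The path runs in one stage, and along the path C3-C2 and C5-C8 change together.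

After the bonds comes the charge: does any pass between the partners on the way up? Partner A has given up 0.08 e of charge at the transition state, and partner B has taken up 0.08 e of charge at the transition state. That count covers whole molecules. The single atoms need checking against their own starting values. The path starts with a charge of -0.21 e on C5 at the reactant end of the path and reaches a charge of -0.11 e on C5 at the transition state. For the other carbon of partner A it starts with a charge of -0.29 e on C3 at the reactant end of the path and reaches a charge of -0.23 e on C3 at the transition state.

Energy is the last thing to ask about, and it needs a convention. Here the level is ωB97M-V/def2-TZVP//B3LYP-D3(BJ)/def2-SVP in the gas phase, energies are told in electronic energy and a barrier is measured from the complex of the two partners, save where something else is named. What does it cost to bend the two partners into their saddle-point shapes? The electronic distortion energy of partner A at B3LYP-D3(BJ)/def2-SVP in the gas phase, 11.8 kcal/mol, is larger than that of partner B, 5.3 kcal/mol. In the calculation, the 11.8 kcal/mol of electronic energy to distort partner A, the 5.3 kcal/mol of electronic energy to distort partner B and the electronic interaction energy of -12.7 kcal/mol between them add up to the barrier of 4.4 kcal/mol in electronic energy above the separated molecules at B3LYP-D3(BJ)/def2-SVP in the gas phase. Counted from the complex, the calculation has a barrier that comes to 10.8 kcal/mol above the complex of the two partners, in electronic energy at B3LYP-D3(BJ)/def2-SVP in the gas phase. The depth of the complex is no sharp number here: in a double-zeta basis close partners borrow each other's basis functions, and that lowers both the complex and the transition state by a few kcal/mol against the separated molecules. Does a surrounding medium move the barrier? At B3LYP-D3(BJ)/def2-SVP, in electronic energy, the SMD (solvation model based on density) continuum model of acetonitrile in place of the gas phase raises the barrier, counted from the separated molecules, by 2.0 kcal/mol. At B3LYP-D3(BJ)/def2-SVP, in electronic energy, the SMD (solvation model based on density) continuum model of toluene in place of the gas phase moves the barrier, counted from the separated molecules, by 0.9 kcal/mol: the two values count as about the same. The whole step also needs its balance, and the calculation assigns it a -71.3 kcal/mol reaction energy between the minima at the two ends of the path, in electronic energy at ωB97M-V/def2-TZVP//B3LYP-D3(BJ)/def2-SVP in the gas phase.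

One question remains: how high does the saddle point stand above the complex in the convention set out above? The answer is a barrier that comes to 12.1 kcal/mol above the complex of the two partners, in electronic energy at ωB97M-V/def2-TZVP//B3LYP-D3(BJ)/def2-SVP in the gas phase. The blind forecast of 8.0 kcal/mol for the barrier in electronic energy above the complex of the two partners at ωB97M-V/def2-TZVP//B3LYP-D3(BJ)/def2-SVP in the gas phase proved 4.1 kcal/mol too low.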